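The reaction as drawn is `n12c(CCC)nc(C)c1cnn(C[CH:2]=[CH2:8])c2=O.c1cc([C:5]#[N+:9][O-:6])ccc1F>>C(n1ncc2n(c1=O)c(CCC)nc2C)[C@@H:2]1[O:6][N:9]=[C:5]([CH2:8]1)c1ccc(cc1)F`.

On the left stands the substrate, whose ring nitrogen bears an allyl chain with the double bond C8-C2. Beside it stands the fluorophenyl nitrile oxide, in which C5 carries the fluorophenyl group and a triple bond to N9, and N9 is bonded to O6. On the right, C8-C5 and C2-O6 are new bonds, and C8-C2 becomes single. In the product, C5-N9 is drawn as a double bond. The product holds a new five-membered ring.

The drawing shows a cycloaddition of a nitrile oxide to a terminal alkene.

What should the transition state look like from these structures? The forecaster saw the structures, the changing bonds, the method and what was asked, and no number. The forecaster expected a single transition state with both new bonds partly formed. It reasoned that the alkene would be unactivated. It thought the heterocycle would act only through a mild inductive withdrawal. The forecaster expected C8-C5 to be the shorter contact. It reasoned that oxygen bonding would develop later, so C2-O6 should be the longer contact.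

And the height? The forecaster argued that the barrier would have to pay for bending the linear dipole and for distorting the alkene. It expected dispersion contact between the heterocycle and the aryl ring to lower the barrier slightly in the gas phase.

Now to the calculation.

OrbMol v2 (a neural network potential) produced both geometries and energies. The potential was fitted to ωB97M-V/def2-TZVPD. Geometries and energies both include a correction from a small network trained on similar steps at the potential's target DFT level. The scale is gas-phase electronic energy, from the separated molecules.

How far apart in energy do the two sides lie? The step as drawn has a reaction energy of -54.2 kcal/mol between the separated, relaxed molecules of both sides.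

How high is the barrier between them? For the climb, the computation finds a barrier that comes to 9.4 kcal/mol, and the blind forecast of 10.0 kcal/mol for the barrier proved 0.6 kcal/mol too high. The barrier belongs to a single starting conformer.

How much has each existing bond changed at the saddle point? GFN2-xTB gave the Wiberg bond orders and the charges. The alkene shows a C8-C2 bond order of 1.70 at the saddle point. The nitrile oxide shows a C5-N9 bond order of 2.04 and an N9-O6 bond order of 1.39.

How does charge stand between the partners? The substrate has given up electron density at the saddle point, and the fluorophenyl nitrile oxide has taken up electron density at the transition state.

What of the new bond C8-C5? The product side has C8-C5 measuring 1.51 Å at the path's end. The optimised saddle point has a C8-C5 bond order of 0.26. Its geometry has C8-C5 measuring 2.17 Å in the transition structure, and the guess of 2.24 Å for C8-C5 was 0.07 Å too long.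

And the new bond C2-O6? The product side shows C2-O6 measuring 1.44 Å in the path's last minimum. In the computed saddle point there is a C2-O6 bond order of 0.18 at the saddle point. The same structure has C2-O6 of length 2.31 Å in the transition structure, and the forecast of 2.42 Å for C2-O6 lay 0.11 Å too long.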